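The eye of anyone handed `N#CC[C@@H:6]1[C:5](=O)[CH:9]=[C:8]1Cl>>N#CC/[CH:6]=[C:8](\Cl)[CH:9]=[C:5]=O` goes straight to the ring on the left. The forecaster thought at once of that four-membered ring and of the single bond that would have to open.

As drawn, the ring holds four carbons. C5 carries the carbonyl oxygen, C6 is the saturated carbon with the cyanomethyl group, C8 carries the chlorine and C9 carries a hydrogen, with a double bond between C8 and C9. Going from left to right, C5-C6 breaks, C5-C9 rises to a double bond, C8-C6 rises to a double bond and C9-C8 drops to a single bond. The chlorine stays on C8 and the cyanomethyl group stays on C6.

As drawn, from left to right, this step is an electrocyclic ring opening of a cyclobutenone to a vinylketene.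

From the structures the forecaster reasoned that the carbonyl group should make the opening easier. It reasoned that the new ketene end should lower the energy of the path and that the conjugated product should help as well. The forecaster expected a small stabilising effect from the chlorine on C8 through conjugation with the new double bond. It thought the cyanomethyl group should act mainly as a mild inductive withdrawing group, one carbon away from the reacting centre. The forecaster judged that this group would neither help nor hurt the barrier in any strong way. The forecaster concluded with a single figure for the barrier.

The forecaster pictured a concerted opening in which C5-C6 would be stretched beyond a normal single bond without being broken. It expected the ring atoms to have twisted only partly toward the open shape. The forecaster concluded that the transition state would be central, and it inferred a matching length for C5-C6.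

Now to the calculation. It locates a transition state with a single imaginary frequency of 495i cm-1, and the path runs in one stage. Start with the bond that opens the ring. The optimised structures have C5-C6 measuring 1.57 Å at the reactant end of the path and C5-C6 measuring 2.12 Å at the transition state. For this distance, the forecast of 2.10 Å for C5-C6 is 0.02 Å shorter than the calculated value and counts as a hit.

Energy comes next. Barriers are counted from the minimum at the reactant end of the path; unless something else is named they are given in electronic energy, in the gas phase, at ωB97X-D/def2-TZVP//B3LYP-D3(BJ)/def2-SVP. The same geometries serve for five methods. With the saddle point and the minima on both sides kept as optimised at B3LYP-D3(BJ)/def2-SVP, the barrier in electronic energy above the minimum at the reactant end of the path in the gas phase comes to 22.6 kcal/mol at B3LYP-D3(BJ)/def2-SVP, 22.8 kcal/mol at B3LYP-D3(BJ)/6-31G(d), 25.3 kcal/mol at M06-2X/6-311+G(d,p), 25.5 kcal/mol at PBE0-D3(BJ)/def2-SVP and 26.4 kcal/mol at ωB97X-D/def2-TZVP. As for the height of the climb, the blind forecast of 27.0 kcal/mol for the barrier in electronic energy above the minimum at the reactant end of the path at ωB97X-D/def2-TZVP//B3LYP-D3(BJ)/def2-SVP in the gas phase lies 0.6 kcal/mol over the calculated value and counts as a hit.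

Two continuum models of the surroundings come next. Going from the gas phase to the SMD (solvation model based on density) continuum model of acetonitrile at B3LYP-D3(BJ)/def2-SVP, in electronic energy, raises the barrier, counted from the reactant at its lowest located minimum, by 1.8 kcal/mol. Going from the gas phase to the SMD (solvation model based on density) continuum model of toluene at B3LYP-D3(BJ)/def2-SVP, in electronic energy, raises the barrier, counted from the reactant at its lowest located minimum, by 1.1 kcal/mol. Then the far end of the path: the opened chain comes with a reaction energy in electronic energy between the minima at the two ends of the path at ωB97X-D/def2-TZVP//B3LYP-D3(BJ)/def2-SVP in the gas phase that comes to 0.8 kcal/mol.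

That leaves the bonding at the top of the climb. For this part, charges are IAO charges and bond orders are Wiberg bond orders in the IAO basis, at B3LYP-D3(BJ)/def2-SVP. The carbonyl carbon shows C5 with a charge of 0.38 e at the reactant end of the path and C5 with a charge of 0.41 e at the transition state. Its partner in the breaking bond shows C6 with a charge of -0.15 e at the reactant end of the path and C6 with a charge of -0.23 e at the transition state. The ring at the transition state carries a bond order of 0.41 for C5-C6 and a bond order of 1.40 for C9-C8. The other two ring bonds stand at a bond order of 1.32 for C5-C9 and a bond order of 1.30 for C8-C6. C5-C6 has made 57% of its change in bond order. The blind forecast that the transition state would be central holds: this is a central transition state.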